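The groups next to the metal are read first, from the step as drawn: `[RhH:1]<-1(<-[C-]#[O+])(<-[CH2:2]=[CH:4]1C[C@@H]1C(=O)N(C2(C=CC(C=C2)=O)OC1)C(C)C)(<-[C-:3]#[O+])<-[P](C(C)(C)C)(C(C)(C)C)C(C)(C)C>>[Rh:1](<-[C-:3]#[O+])(<-[P](C(C)(C)C)(C(C)(C)C)C(C)(C)C)(<-[C-]#[O+])[C@H:4](C[C@H]1COC2(C=CC(C=C2)=O)N(C(C)C)C1=O)[CH3:2]`. The ligands on Rh1 at the start include tri-tert-butylphosphine and two carbon monoxide ligands. The hydride H1 and the side-on alkene C2-C4 fill the remaining sites on Rh1. C2 is the unsubstituted methylene end of the alkene, and C4 is its substituted end. C4 bears a methylene link to a lactam ring that also holds an oxygen atom and has an isopropyl group on its nitrogen, and that ring shares one carbon with a cyclohexadienone ring. What happens here is an insertion of an alkene into a rhodium-hydrogen bond that gives the branched alkyl. In the drawing C2-H1 forms while Rh1-H1 and Rh1-C2 break. The source of both geometries and energies is OrbMol v2, which is a neural network potential.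

A blind forecast came first; it saw the drawing, the kind of step and a note on the starting form, and no number. The forecaster read the metal as a crowded hydride in which the very bulky phosphine and the carbonyls held the alkene in an equatorial site, out of line with the metal-hydrogen bond. It reasoned that the alkene had to turn before H1 could reach C2, and that this turn, together with the loss of a back-donation already weakened by the electron-withdrawing carbonyls, made up much of the cost. Hydride transfer itself seemed easy on this metal, but the branched path placed Rh1 on the substituted carbon C4 and pushed its ring side toward the tert-butyl groups, and the forecaster set the barrier above that of a simple alkene. For the end it pictured a crowded secondary alkyl, perhaps eased by a weak agostic contact, in which a new carbon-hydrogen bond and a metal-carbon sigma bond replaced the metal-hydride bond and the alkene pi bond, and it judged the balance slightly downhill. It placed the saddle point early to central and tight, with H1 still near the metal and its distance to C2 still long.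

The calculation is taken in turn, geometry first. At the start the alkene lies across the line from Rh1 to H1, so its turn is part of the climb. Rh1-H1 passes from 1.55 Å at the start to 1.61 Å at the saddle. The guess for Rh1-H1 at the transition state, 1.65 Å, came out 0.04 Å too long. C2-H1 is 1.56 Å in the transition state and 1.09 Å at the end. The forecast of 1.65 Å for C2-H1 in the transition state proved 0.09 Å too long. At the transition state Rh1-C2 is 2.25 Å, and Rh1-C4 is 2.12 Å in the transition state. C4-C2 reads 1.43 Å at the saddle point, against 1.39 Å at the start and 1.53 Å at the end. The angle C4-Rh1-H1 measures 74° in the transition structure, and the angle Rh1-H1-C2 measures 90° in the transition state. Rh1, C4, C2 and H1 make up a ring of atoms at this point. Rh1-C3 measures 1.95 Å at the saddle point, against 1.92 Å at the start and 1.86 Å at the end. In the final form C2 is a methyl group holding the former H1, and C4 keeps its bond to Rh1.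

The energies come last. OrbMol v2 aims to copy ωB97M-V/def2-TZVPD; a small network trained at that level on like steps corrected the electronic energies. The electronic energies include no zero-point energy, while a hydrogen moves in this step. Gas-phase electronic energy is meant, counted from the starting form. The climb reaches a saddle point 16.2 kcal/mol above the start. The barrier comes from one initial conformer. On the barrier the forecaster said 12.0 kcal/mol, which is 4.2 kcal/mol too low. Counted from the start, the final form is 1.1 kcal/mol lower. The forecast of -3.0 kcal/mol for end minus start lay 1.9 kcal/mol too low. This is a single step of the cycle, from a complex taken as formed. Forms with the ligands rearranged were not computed.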